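Bonds to make and break in `c1ccc(-[c:1]2nc[cH:6][n:4][n:7]2)cc1.c1csc([C:8]#[CH:9])c1>>c1ccc(-[c:1]2nc[cH:6][cH:9][c:8]2-c2cccs2)cc1.[N:4]#[N:7]`: C1-C8 and C6-C9 form, C1-N7 and N4-C6 break. As drawn, from left to right, this step is a Diels-Alder reaction of a triazine or pyridazine with an alkyne in which dinitrogen leaves in the same kinetic step. From the saddle point the path followed at this level leads down to the aromatic ring and dinitrogen and passes the bicyclic adduct's geometry without stopping at a minimum. The triazine is a six-membered ring of three carbons and three nitrogens. Going round it: C1, N7, N4, C6, a further ring carbon bearing hydrogen, then a third ring nitrogen bonded to C1. C1 carries a phenyl group, C6 a hydrogen, and N7 and N4 are neighbours with no substituent on either. C1 and C6 lie opposite each other in that ring. The alkyne partner is an ethynylthiophene: C8 carries the thiophene ring, attached at a carbon next to the ring sulfur, and C9 carries a hydrogen. C8-C9 is the triple bond of the alkyne, and the drawing has it as a ring bond of the product. What is new there is a six-membered pyridine ring, whose one nitrogen is the third ring nitrogen of the triazine. In it, C1 bears the phenyl group and is bonded to C8, which bears the thiophene ring, and C9 and C6 each bear a hydrogen. N4 and N7 leave the ring as dinitrogen, and N7-N4 is a triple bond there. In this class two molecules meet at the saddle point; level, geometries and harmonic frequencies: B3LYP-D3(BJ)/def2-SVP, gas phase; both barriers count from the separated molecules. The zero-point energy is the vibrational energy left at absolute zero; the saddle point's share less the starting point's is added to the electronic barrier. This step has an electronic barrier of 13.9 kcal/mol; with zero-point energy it stands at 14.4 kcal/mol: a correction of +0.5 kcal/mol. Among 40 steps of this class the correction runs from +0.4 kcal/mol to +1.1 kcal/mol in four cases of five, with +0.7 kcal/mol as its median; the step told here lies inside that range. An estimate for a further step of the class: its electronic barrier and 0.7 kcal/mol on top, give or take 0.4 kcal/mol; at least four counted steps in five bear that out. Checked on this step itself: 14.6 kcal/mol from the rule, 14.4 kcal/mol from the calculation, a distance of 0.2 kcal/mol, inside the margin. This step's electronic barrier is better taken from ωB97M-V/def2-TZVP, which on the same geometries gives 23.6 kcal/mol.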